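`[CH:2]#[N+:1][S-:4].CO/[CH:9]=[CH:3]/C=O>>CO[C@H:9]1[CH:2]=[N:1][S:4][C@@H:3]1C=O`

`FC(F)[C:2]#[N+:1][S-:4].CO/[CH:9]=[CH:3]/C=O>>CO[C@H:9]1[C:2](C(F)F)=[N:1][S:4][C@@H:3]1C=O`

Read from left to right, both reactions drawn here are of one class: each is a 1,3-dipolar cycloaddition of a nitrile sulfide to an alkene.

In the hydrogen member and the difluoromethyl member alike, the alkene is the same molecule: C9 carries a methoxy group, C3 carries a formyl group, and a double bond joins C9 and C3. The other partner in each member is a nitrile sulfide, a chain of C2, N1 and S4 with a triple bond C2-N1, a formal positive charge on N1 and a formal negative charge on S4. Two bonds form in each member: C2-C9 joins the carbon end of the nitrile sulfide to the alkene, and S4-C3 joins its sulfur end to the alkene. No bond is drawn as breaking. C9-C3 drops to a single bond, and C2-N1 is drawn as a double bond in the product, where N1 and S4 carry no formal charge. The one group changed is the substituent on C2: a hydrogen atom in the hydrogen member, a difluoromethyl group in the difluoromethyl member. It stands directly on a reacting atom, the carbon at which C2-C9 forms. Each product is a five-membered ring of C9, C2, N1, S4 and C3.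

One set of geometries, from the gas phase, serves both media; the zero of both barriers is the separated molecules; every barrier below is an electronic energy at B3LYP-D3(BJ)/def2-SVP; a gap is called only where it is larger than 1.0 kcal/mol.

The hydrogen member's barrier stands at 6.2 kcal/mol and the difluoromethyl member's at 3.9 kcal/mol in the gas phase, a gap of 2.3 kcal/mol with the difluoromethyl member as the lower.

The barriers in a conductor-like polarizable continuum model of toluene are 8.4 kcal/mol for the hydrogen member and 5.5 kcal/mol for the difluoromethyl member; between the two lies a gap of 2.9 kcal/mol, the difluoromethyl member being the lower.

The change from the gas phase to the conductor-like model of toluene moves the hydrogen member's barrier by +2.2 kcal/mol and the difluoromethyl member's by +1.6 kcal/mol; with its sign, as the difluoromethyl member's barrier less the hydrogen member's, the gap reads -2.3 kcal/mol and then -2.9 kcal/mol: a move of 0.6 kcal/mol.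

With 522 pairs of 364 reactions of this class counted, the same change of medium moves a barrier by 1.5 kcal/mol in the median and a pair's gap by 0.3 kcal/mol, sizes without sign; eight of ten gaps move by 0.6 kcal/mol or less; counted over the 284 pairs whose gap is called in the gas phase: the same order in the conductor-like model of toluene in 258, the other order in none, too close to call in 26; this pair is among those counted.

With a further pair of the class in view, the gap in the gas phase stands for the gap in the conductor-like model of toluene, give or take 0.6 kcal/mol in eight cases of ten; a barrier by itself moves by 1.5 kcal/mol in the median, at least twice as far as a gap (0.3 kcal/mol); none of these numbers says how accurate the continuum model is.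

Worked on this pair: a move of 0.6 kcal/mol, within the allowance of 0.6 kcal/mol; the difluoromethyl member has the lower barrier in the gas phase and in the conductor-like model of toluene alike: the order holds.

How often such an estimate holds was counted on some computed cases of the class; for further cases it may hold less often.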